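Question: for the reaction `C/[CH:4]=[N+:5]1/CCC(=O)[N-:8]1.C/[CH:9]=[N:7]/C>>C[C@@H:4]1[N:5]2CCC(=O)[N:8]2[N:7](C)[C@H:9]1C`, how high is the barrier at each of three levels of theory, and what does each change of level do to it?

Two bonds have to be made, and C4-C9 and N8-N7 form in this step. No bond breaks: C4-N5 drops to a single bond, and C9-N7 drops to a single bond. In the first partner, C4 carries a methyl group and is double-bonded to N5. N5 bears the positive formal charge and belongs to a five-membered ring that also holds N8, the atom with the negative formal charge, which is bonded to the carbonyl carbon. In the second partner, C9 and N7 each carry a methyl group and are joined by a double bond. In the product, a new five-membered ring runs through C4, N5, N8, N7 and C9, the formal charges are gone, and C4 and C9 are stereocentres. The step drawn here, read from left to right, is a 1,3-dipolar cycloaddition of an azomethine imine to an imine. This way round is one of two ways in which these two partners could add; calculation alone does not settle which way such partners take in an experiment.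

The structures name the bonds but give no energy. The saddle point has the endo shape, and it was optimised, with the minima on both sides, at B3LYP-D3(BJ)/def2-SVP in the gas phase. The other two levels are single points on those geometries. What does going to each of them do to the barrier? How high is the barrier at each level? What reaction energy belongs to each? Energies are given in electronic energy at B3LYP-D3(BJ)/def2-SVP in the gas phase and a barrier is counted from the separated molecules, unless something else is named.

The level that differs from the geometry's own in its basis set alone comes first. Going from B3LYP-D3(BJ)/def2-SVP to B3LYP-D3(BJ)/6-31G(d)//B3LYP-D3(BJ)/def2-SVP, in electronic energy in the gas phase, moves the barrier, counted from the separated molecules, by 0.3 kcal/mol: the two values count as about the same. The remaining level differs in both functional and basis set. Going from B3LYP-D3(BJ)/def2-SVP to M06-2X/6-311+G(d,p)//B3LYP-D3(BJ)/def2-SVP, in electronic energy in the gas phase, raises the barrier, counted from the separated molecules, by 4.6 kcal/mol.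

With both shifts stated, the barriers themselves remain, and on the geometries optimised at B3LYP-D3(BJ)/def2-SVP, the saddle point's and those of the minima on both sides, the barrier in electronic energy above the separated molecules in the gas phase comes to 18.2 kcal/mol at B3LYP-D3(BJ)/def2-SVP, 17.9 kcal/mol at B3LYP-D3(BJ)/6-31G(d) and 22.8 kcal/mol at M06-2X/6-311+G(d,p).

Now the energy between the two sides of the step, taken in the same order of levels. For the closed ring against the two starting molecules, the calculation gives a reaction energy of -11.0 kcal/mol at B3LYP-D3(BJ)/def2-SVP in the gas phase, in electronic energy, between the separate, relaxed molecules of the two sides. Next comes a reaction energy of -8.7 kcal/mol at B3LYP-D3(BJ)/6-31G(d)//B3LYP-D3(BJ)/def2-SVP in the gas phase, in electronic energy, between the separate, relaxed molecules of the two sides. The third value is a reaction energy of -12.0 kcal/mol at M06-2X/6-311+G(d,p)//B3LYP-D3(BJ)/def2-SVP in the gas phase, in electronic energy, between the separate, relaxed molecules of the two sides.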